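What could the forecaster see, and what was hidden? It saw the two reactants, `[C-:3]#[O+:9]` and `[H]/N=[C:5](\C#N)[O:8]C`, the single product `[H]/N=[C:5](\C#N)[C:3](=[O:9])[O:8]C`, and the bonds that change. It saw no energy and no geometry of the saddle point. From the drawings alone anyone can read the bookkeeping: C3-C5 forms, C3-O8 forms, C5-O8 breaks, and the three reacting atoms C3, C5 and O8 make a ring of three at the transition state.

How would one reason from there to a barrier? The forecaster reasoned that C3 would have to act toward C5 as nucleophile and toward O8 as electrophile at once. It reasoned that C5 should readily accept the lone pair of C3, since C5 carries an imine nitrogen and a cyano group. The forecaster thought the methoxy oxygen a reluctant leaving group, whose lone pair would have to swing round to C3 within a three-membered arrangement. It reasoned that carbon monoxide should resist the partial loss of its triple bond, and that the gain from the ester carbonyl would appear only in the product. A high barrier was therefore expected. On geometry, the forecaster expected the new carbon-carbon bond to be partly made at the transition state, and it expected the old carbon-oxygen bond to be stretched considerably, since the oxygen would have to be partly transferred for C3 to receive it. The forecaster pictured making and breaking as going hand in hand, and it guessed a central transition state.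

What has to be known to test this? To begin with, the distances in the three-membered ring. The calculation gives 1.61 Å for C3-C5 and 1.89 Å for C3-O8 and 1.68 Å for C5-O8 at the transition state. Distances alone do not say how far a bond has changed, and a definition is needed: by bond order is meant the Wiberg bond order in the IAO basis, by charge the IAO charge, at B3LYP-D3(BJ)/def2-SVP on the data set's geometries. On that measure C3-C5 has made 84% of its change in bond order at the transition state, C5-O8 has made 54% of its change in bond order, and C3-O8 has made 36% of its change in bond order. For the whole ring, the three forming and breaking bonds have made 58% of their change in bond order on average. The calculation also gives a synchronicity of 0.78 at the transition state.

Next, how high is the saddle point? A convention must be fixed: what follows is electronic energy at B3LYP-D3/TZVP in the gas phase wherever nothing else is named, with each barrier counted from the separate reactants, each as the data set optimised it on its own. Bond orders and charges are ours, at B3LYP-D3(BJ)/def2-SVP on the geometries of the RGD1 data set; the energies are that set's own, at B3LYP-D3/TZVP; the set assigned the saddle point to this reaction with a trained classifier, and it reports no path followed from it at a DFT level. The calculation then gives a barrier in electronic energy at B3LYP-D3/TZVP in the gas phase (above the separate reactants, each as the data set optimised it on its own) that comes to 60.9 kcal/mol. Between the two sides it gives a -15.8 kcal/mol reaction energy in electronic energy at B3LYP-D3/TZVP in the gas phase (between the molecules of the two sides, each as the data set optimised it on its own). For the way back it gives a reverse barrier in electronic energy at B3LYP-D3/TZVP in the gas phase (above the product as the data set optimised it on its own) that comes to 76.6 kcal/mol.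

Now item by item. On the forming carbon-carbon bond: the blind forecast of 2.05 Å for C3-C5 at the transition state came out 0.44 Å too long. On the breaking carbon-oxygen bond: the forecast of 1.85 Å for C5-O8 came out 0.17 Å too long. On the place of the saddle point between the two sides: the blind forecast that the transition state would be central holds: the transition state is central. On the height: the blind forecast of 48.0 kcal/mol for the barrier in electronic energy at B3LYP-D3/TZVP in the gas phase (above the separate reactants, each as the data set optimised it on its own) came out 12.9 kcal/mol too low.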